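I start with what the forecaster could see. It had the two structures, the list of bonds that change, the method and the medium. It had no energy, no distance and no bond order from the calculation.

I read the same structures. The reactant is `C/[C:8](N)=[C:9](/O)[C:5](=[O:6])[OH:4]`. The product is `C[C:8](N)([OH:4])[C:9](O)=[C:5]=[O:6]`. The hydroxyl oxygen O4 sits on the carboxyl carbon C5. It ends up on C8, the carbon that bears the methyl and amino groups. So C5-O4 breaks. C8-O4 forms. C9-C8 drops to a single bond. C5-C9 rises to a double bond. The reacting atoms C5, O4, C8 and C9 close a ring of four atoms at the transition state. What leaves the step is a ketene unit on C9 and C5, next to a saturated C8.

Now the forecaster's reasoning. The forecaster pictured a hydroxyl shift across a single double bond. It reasoned that such a shift would lack a favourable orbital pathway, so the barrier should be very large. The forecaster thought the amino group on C8 would steady a developing positive charge there, and it thought the enol hydroxyl on C9 would help in the same way, but it was probably mistaken about that hydroxyl, which sits on the middle carbon of the allyl-like unit and cannot share the charge by resonance. It expected this help to be slight. The forecaster argued that turning a carboxylic acid into a ketene and a saturated carbon should cost energy, so it expected a transition state close to the product in character. The forecaster held that the two partial carbon-oxygen bonds of a four-membered ring could hardly both be long. It expected the breaking bond to be strongly stretched, and it expected the forming bond to be the tighter of the two.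

I turn to the calculation, geometry before energy. The saddle point has C8-O4 at 1.91 Å and C5-O4 at 1.69 Å at the transition state. For reference, the calculation gives a C5-O4 distance of 1.35 Å at the reactant end of the path and a C8-O4 distance of 1.42 Å at the product end of the path.

How far have the bonds changed? A convention comes before that: charges are IAO charges and bond orders are Wiberg bond orders in the IAO basis, at B3LYP-D3(BJ)/def2-SVP. With it, C8-O4 has made 42% of its change in bond order at the transition state, and C5-O4 has made 49% of its change in bond order. The calculation also says that on average the two forming and breaking bonds stand at 45% of their change in bond order. On the course of the path, the path runs in one stage.

What about the charge on C8? The calculation gives C8 with a charge of 0.13 e at the reactant end of the path and C8 with a charge of 0.30 e at the transition state. For the migrating oxygen it gives O4 with a charge of -0.47 e at the reactant end of the path and O4 with a charge of -0.54 e at the transition state.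

Now I need energies, so I fix the convention: what follows is electronic energy at ωB97M-V/def2-TZVP on geometries from B3LYP-D3(BJ)/def2-SVP in the gas phase wherever nothing else is named, with each barrier counted from the minimum at the reactant end of the path. The calculation gives a barrier of 62.0 kcal/mol in electronic energy above the minimum at the reactant end of the path at ωB97M-V/def2-TZVP//B3LYP-D3(BJ)/def2-SVP in the gas phase. For the step from end to end it gives a reaction energy of 39.0 kcal/mol in electronic energy between the minima at the two ends of the path at ωB97M-V/def2-TZVP//B3LYP-D3(BJ)/def2-SVP in the gas phase.

I go through the guesses one by one. On the height of the climb: the blind forecast of 52.0 kcal/mol for the barrier in electronic energy above the minimum at the reactant end of the path at ωB97M-V/def2-TZVP//B3LYP-D3(BJ)/def2-SVP in the gas phase came out 10.0 kcal/mol too low. On where the saddle point lies: the blind forecast that the transition state would be late does not hold: the saddle point is central. On the bond that forms: the blind forecast of 1.88 Å for C8-O4 at the transition state came out 0.03 Å too short, which counts as a hit. On the bond that breaks: the forecast of 1.98 Å for C5-O4 came out 0.29 Å too long.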